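`COC(OC)[c:6]1[n:5][n:9][n:4](-c2ccccc2)[n:2]1`

The bonds to be made and broken lie among C6, N5, N9, N4 and N2 in `COC(OC)[c:6]1[n:5][n:9][n:4](-c2ccccc2)[n:2]1>>COC(OC)[C:6]#[N+:2][N-:4]c1ccccc1.[N:5]#[N:9]`.

The step drawn here, read from left to right, is a loss of dinitrogen from a 2,5-disubstituted tetrazole to a nitrile imine.

What is the reactant? It is a five-membered ring of one carbon and four nitrogens. Going round the ring, the atoms run C6, N5, N9, N4, N2 and back to C6. The phenyl-bearing product partner and the small diatomic molecule both come from this one ring.

What sits at the reacting atoms? C6 bears a dimethoxymethyl group: a carbon with one hydrogen and two methoxy groups. N4 bears a phenyl ring. N5, N9 and N2 bear no substituent. No bond inside either group changes in the reaction as drawn.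

Which bonds are lost? There are two. C6-N5 breaks, and N4-N9 breaks. These two ring bonds are what tie the pair of atoms N5 and N9 to the rest of the ring.

Which bonds are made? Between atoms that start apart, none is. The two changes of the other kind lie in bonds the ring already has: C6-N2 and N9-N5 each gain bond order.

What is new in the products? The ring is gone, and two molecules stand in its place. N9-N5 is now the triple bond of dinitrogen. C6-N2 is drawn as a triple bond in an open chain, with a formal positive charge on N2. N4, still bonded to N2 and to the phenyl ring, carries a formal negative charge.

In this class one molecule passes through the saddle point; level, geometries and harmonic frequencies: B3LYP-D3(BJ)/def2-SVP, gas phase; both barriers count from the reactant at its lowest located minimum. Zero-point energy is what a molecule's vibrations keep at absolute zero; a barrier takes in its change from starting point to saddle point. This reaction's barrier: 39.3 kcal/mol in electronic energy, 35.6 kcal/mol with zero-point energy; the correction is -3.7 kcal/mol. Four in five of 197 counted reactions of the class show a correction from -3.9 kcal/mol to -3.6 kcal/mol, median -3.7 kcal/mol. What to try on a further reaction of the class: take off 3.7 kcal/mol, allow a margin of 0.2 kcal/mol; at least four cases in five stayed inside that. 39.3 kcal/mol less 3.7 kcal/mol leaves 35.6 kcal/mol; computed: 35.6 kcal/mol; the gap, 0.0 kcal/mol, lies inside the margin.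

How often such an estimate holds was counted on some computed cases of the class; for further cases it may hold less often.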